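Look at the two molecules as drawn before you think about any energy. In `CC(=O)[C:4]#[N+:6][O-:7]` an acetyl group sits on C4, and C4 is joined to N6, which bears a positive formal charge and carries the negatively charged O7. In `CN(C)C(=O)[CH:2]=[CH2:9]` the dimethylamide group sits on C2, while C9 is a plain methylene end. Which bonds must appear? C4-C2 forms and O7-C9 forms, and the product `CC(=O)[C:4]1=[N:6][O:7][CH2:9][C@H:2]1C(=O)N(C)C` holds a ring of five atoms. The amide-bearing carbon ends up next to the acetyl-bearing carbon.

What would you say about the barrier with no computer at hand? The forecaster reasoned that both carbonyl groups pull electrons away, so that neither partner could feed charge to the other. It mistakenly thought that this orientation works against the usual polarity of the alkene (in fact the nucleophilic O7 meets the electrophilic C9, in line with that polarity), and it expected a cost above that of the other orientation. The barrier should therefore lie in the middle range for cycloadditions. For the reaction energy, the forecaster argued that two pi bonds would be traded for two sigma bonds, so the step should release a great deal of energy. It expected the conjugation given up by the acrylamide to be partly paid back by conjugation between the ring double bond and the acetyl group.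

Now you need a convention: energies are given in electronic energy at ωB97M-V/def2-TZVP//B3LYP-D3(BJ)/def2-SVP in the gas phase, unless something else is named, and a barrier is counted from the separated molecules. For this saddle point the calculation gives a 6.8 kcal/mol barrier in electronic energy above the separated molecules at ωB97M-V/def2-TZVP//B3LYP-D3(BJ)/def2-SVP in the gas phase. The blind forecast of 15.0 kcal/mol for the barrier in electronic energy above the separated molecules at ωB97M-V/def2-TZVP//B3LYP-D3(BJ)/def2-SVP in the gas phase lies 8.2 kcal/mol over the calculated value. On the energy of the ring closure as a whole, the blind forecast of -46.0 kcal/mol for the reaction energy in electronic energy between the separate, relaxed molecules of the two sides at ωB97M-V/def2-TZVP//B3LYP-D3(BJ)/def2-SVP in the gas phase lies 8.7 kcal/mol over the calculated value.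

How does the same saddle point look at other levels? Keeping the structures of the saddle point and of the minima on both sides as B3LYP-D3(BJ)/def2-SVP gave them, the barrier in electronic energy above the separated molecules in the gas phase is 2.3 kcal/mol at B3LYP-D3(BJ)/def2-SVP, 1.0 kcal/mol at B3LYP-D3(BJ)/6-31G(d), 5.2 kcal/mol at B3LYP-D3(BJ)/def2-TZVP, 9.4 kcal/mol at ωB97X-D/def2-TZVP and 6.8 kcal/mol at ωB97M-V/def2-TZVP. Take the shifts one by one: set against B3LYP-D3(BJ)/def2-SVP, B3LYP-D3(BJ)/6-31G(d)//B3LYP-D3(BJ)/def2-SVP lowers the barrier, counted from the separated molecules, by 1.3 kcal/mol, both in electronic energy in the gas phase. With the triple-zeta basis, set against B3LYP-D3(BJ)/def2-SVP, B3LYP-D3(BJ)/def2-TZVP//B3LYP-D3(BJ)/def2-SVP raises the barrier, counted from the separated molecules, by 2.9 kcal/mol, both in electronic energy in the gas phase. Changing the functional as well, set against B3LYP-D3(BJ)/def2-SVP, ωB97X-D/def2-TZVP//B3LYP-D3(BJ)/def2-SVP raises the barrier, counted from the separated molecules, by 7.1 kcal/mol, both in electronic energy in the gas phase.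

And a surrounding medium? For toluene, going from the gas phase to a conductor-like polarizable continuum model of toluene at B3LYP-D3(BJ)/def2-SVP, in electronic energy, raises the barrier, counted from the separated molecules, by 1.4 kcal/mol, and going from the gas phase to the SMD (solvation model based on density) continuum model of toluene at B3LYP-D3(BJ)/def2-SVP, in electronic energy, raises the barrier, counted from the separated molecules, by 2.2 kcal/mol. For acetonitrile, going from the gas phase to a conductor-like polarizable continuum model of acetonitrile at B3LYP-D3(BJ)/def2-SVP, in electronic energy, raises the barrier, counted from the separated molecules, by 2.7 kcal/mol, and going from the gas phase to the SMD (solvation model based on density) continuum model of acetonitrile at B3LYP-D3(BJ)/def2-SVP, in electronic energy, raises the barrier, counted from the separated molecules, by 2.8 kcal/mol.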